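Student: When these two ketenes combine, which bonds are new, and what sits at the atoms that react?

Tutor: Read the groups straight off the drawing, `C[C:5](C)=[C:2]=O.O=[C:7]=[CH:4]c1cccs1>>C[C:5]1(C)[C:2](=O)[C@H:4](c2cccs2)[C:7]1=O`. Two methyl groups sit on C5, and a hydrogen and a thiophene ring sit on C4. As drawn, from left to right, this step is a [2+2] cycloaddition of two ketenes to a cyclobutane-1,3-dione.

One ketene, `C[C:5](C)=[C:2]=O`, has a double bond from C5 to C2 and a double bond from C2 to its oxygen. The other ketene, `O=[C:7]=[CH:4]c1cccs1`, has a double bond from C4 to C7 and a double bond from C7 to its oxygen; its thiophene ring is joined to C4 through the ring carbon next to sulfur. The product, `C[C:5]1(C)[C:2](=O)[CH:4](c2cccs2)[C:7]1=O`, is a four-membered carbon ring with two ketone groups. C5-C7 forms between the carbon bearing the methyl groups and the central carbon of the other ketene, and C2-C4 forms between the central carbon of the dimethyl-substituted ketene and the carbon bearing the thiophene ring. C5-C2 drops to a single bond, and C4-C7 drops to a single bond. C2 and C7 are now the carbonyl carbons of the ring, each bonded to both C5 and C4. C4 carries its hydrogen, the thiophene ring, C2 and C7; despite the mark in the first drawing it is not a stereocentre, since C2 and C7 differ only in their labels.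

By reaction energy is meant the difference between the separate, relaxed molecules of the two sides; the comparison is of electronic energies in the gas phase; one set of geometries, optimised at B3LYP-D3(BJ)/def2-SVP, serves both levels. For this step the calculation gives a reaction energy of -21.5 kcal/mol at B3LYP/def2-SVP and of -28.9 kcal/mol at B3LYP-D3(BJ)/def2-SVP; that is a shift of -7.4 kcal/mol. Over 52 counted steps of this class, the same change of level shifts the reaction energy by -7.3 kcal/mol in the median, by -7.9 kcal/mol to -5.2 kcal/mol in eight of ten; this step is among those counted and lies inside that span. As to a further step of the class, the estimate of the reaction energy at B3LYP-D3(BJ)/def2-SVP is the value at B3LYP/def2-SVP less 7.3 kcal/mol, with a margin of 2.1 kcal/mol (how far the span above reaches from its median); such a margin covers the move from one level to the other and says nothing of the error left at the second. On this step: -21.5 kcal/mol less 7.3 kcal/mol gives -28.8 kcal/mol, against -28.9 kcal/mol at B3LYP-D3(BJ)/def2-SVP, 0.1 kcal/mol away, inside the margin.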